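The bonds to make in `COC(=O)[N-:4]/[N+:9](C)=[N:8]/C.CO[C:5]#[C:3]C>>COC(=O)[N:4]1[N:9](C)[N:8](C)[C:5](OC)=[C:3]1C` are N8-C5 and N4-C3. As drawn, from left to right, this step is a 1,3-dipolar cycloaddition of an azimine to an alkyne. Start with the azimine, a chain of three nitrogens: N4, N9 and N8. N4 is one end of the chain, and it carries the formal negative charge and a methoxycarbonyl group. N9 stands in the middle, with the formal positive charge and a methyl group, and it is double-bonded to N8. N8, the other end of the chain, has a methyl group of its own. The alkyne brings two reacting atoms, C5 and C3, joined by the triple bond. C5 bears a methoxy group through its oxygen, and C3 bears a methyl group. The pairing of the ends can be read straight from the drawing: N8 goes to the methoxy-bearing C5, and N4 goes to the methyl-bearing C3. N9 gains no carbon partner and stays in the chain between N4 and N8. Of the bonds already present, N8-N9 drops to a single bond and C5-C3 drops to a double bond. At the saddle point the reacting atoms form a ring of five atoms. The product has a new five-membered ring of three nitrogens and two carbons, closed by N8-C5 and N4-C3. Its nitrogens are all neutral, and the formal charges of the azimine are gone from the drawing. C5-C3 is the one double bond in the ring.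

The geometries come from B3LYP-D3(BJ)/def2-SVP; the barriers, electronic energies in the gas phase, count from the separated molecules. This step's barrier is 13.6 kcal/mol at M06-2X/def2-TZVP and 12.7 kcal/mol at ωB97M-V/def2-TZVP: it moves by -0.9 kcal/mol. That move has a median of -0.9 kcal/mol in its class (255 steps computed alike) and runs from -1.7 kcal/mol to -0.2 kcal/mol in eight of ten: this step lies inside that span. What to allow for on a next step of this class computed alike: 0.8 kcal/mol around the barrier at M06-2X/def2-TZVP with the class's median added, as in eight of ten or more of these steps. For this step too the sum came within the allowance: 12.7 kcal/mol, 0.0 kcal/mol from its barrier at ωB97M-V/def2-TZVP.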